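`c1cc([C@H:8]2[CH:4]=[CH:5][CH2:3]2)ccn1>>c1cc(/[CH:8]=[CH:4]/[CH:5]=[CH2:3])ccn1`

`c1ccc(C[C@H:8]2[CH:4]=[CH:5][CH2:3]2)cc1>>c1ccc(C/[CH:8]=[CH:4]/[CH:5]=[CH2:3])cc1`

One class holds both reactions shown: taken from left to right as drawn, either one is an electrocyclic ring opening of a cyclobutene.

Same in both reactions: the labelled carbons C8, C4, C5 and C3, and what happens to their bonds. Each left-hand side holds a four-membered carbon ring with one double bond in it. Each right-hand side holds an open carbon chain with two double bonds and a methylene end. Bond changes, for both members at once: C8-C3 breaks, which parts C8 from C3 and opens the ring. C8-C4 rises to a double bond. C5-C3 rises to a double bond. C4-C5 drops to a single bond.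

The one thing changed is the group on C8, an atom whose bonds change. In the 4-pyridyl member, a pyridine ring is bonded straight to C8 through the ring carbon opposite its nitrogen. In the benzyl member, a methylene is bonded to C8, and a phenyl ring hangs on that methylene, one atom away from C8. On the left-hand side, the group stands on the ring carbon C8, which also bears one hydrogen. On the right-hand side, it stands on the chain end C8, drawn trans to C5 across C8-C4.

For both members the reaction energy is taken between the reactant and the product, each at its lowest located minimum, right-hand side less left-hand side; the level B3LYP-D3(BJ)/def2-SVP and the gas phase are common to the four reaction energies; the four numbers rest on the structures optimised at B3LYP-D3(BJ)/def2-SVP, on which the harmonic frequencies are computed at the same level; reaction energies are ranked with their signs, the more negative being the lower, and not ranked at 1.0 kcal/mol or less apart; each free energy is that of ideal gases at 1 atm and 298.15 K.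

Taken in electronic energy, the reaction energy is -16.6 kcal/mol in the 4-pyridyl member's case and -12.9 kcal/mol in the benzyl member's: the 4-pyridyl member is lower in reaction energy by 3.7 kcal/mol.

The 4-pyridyl member has a reaction energy of -17.7 kcal/mol in free energy, the benzyl member one of -14.6 kcal/mol; the 4-pyridyl member's reaction energy is the lower of the two, by 3.1 kcal/mol.

The benzyl member's reaction energy less the 4-pyridyl member's equals the energy of an exchange on paper, in which the benzyl member's reaction runs forwards and the 4-pyridyl member's backwards.

Between electronic energy and free energy the shifts in reaction energy are -1.1 kcal/mol for the 4-pyridyl member, -1.7 kcal/mol for the benzyl member; the difference reads +3.7 kcal/mol in electronic energy and +3.1 kcal/mol in free energy and so changes by 0.6 kcal/mol.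

Within the class (177 counted pairs from 120 reactions), the median sizes are 1.2 kcal/mol for the shift of a reaction energy and 0.4 kcal/mol for the change of a difference; in eight pairs out of ten the change stays at 0.7 kcal/mol or less; of 114 pairs with a lower member in electronic energy, that member is still the lower in free energy in 108, the other one in none, and the call is too close in 6; this pair is part of that count.

If the pair is a new one of this class, the difference in electronic energy serves as the estimate in free energy, to within 0.7 kcal/mol eight times out of ten; the lower member stays the lower in 108 of 114 pairs that can be ranked; for a single reaction energy the median shift is 1.2 kcal/mol, two times the difference's 0.4 kcal/mol or more; the accuracy of the harmonic treatment is not what these counts test.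

Carried over unchanged, this pair's difference would be off by 0.6 kcal/mol, within the 0.7 kcal/mol allowed; and the 4-pyridyl member keeps the lower reaction energy from electronic energy to free energy.

How often such an estimate holds was counted on some computed cases of the class; for further cases it may hold less often.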